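`[N-:3]=[N+:5]=[O:9].N#CCOC(=O)[CH:2]=[CH2:7]`

The ring of five reacting atoms at the saddle point, N3, N5, O9, C7 and C2, is where the bonds change in `[N-:3]=[N+:5]=[O:9].N#CCOC(=O)[CH:2]=[CH2:7]>>N#CCOC(=O)[C@@H:2]1[N:3]=[N:5][O:9][CH2:7]1`. As drawn, from left to right, this step is a 1,3-dipolar cycloaddition of nitrous oxide to an alkene.

Nitrous oxide enters as `[N-:3]=[N+:5]=[O:9]`: an open chain of three atoms, with N3 at one end, N5 in the middle and O9 at the other end. As drawn, N3 carries the negative formal charge, N5 carries the positive one, O9 has none, and N5 has a double bond to each neighbour.

The other molecule is `N#CCOC(=O)[CH:2]=[CH2:7]`, cyanomethyl acrylate. Its carbon-carbon double bond joins C2 and C7. C7 is the open end of the alkene, a methylene end with two hydrogens. C2 carries one hydrogen and the carbonyl carbon of the ester group. From the ester oxygen, a methylene leads on to the cyano group. Note for later: this whole chain hangs off C2, and none of its bonds changes in this step.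

Now the pairing of the ends. O9 pairs with C7, and N3 pairs with C2. O9-C7 forms, a new bond. N3-C2 forms, a new bond. That makes two bonds formed, and none breaks outright. O9-N5 drops to a single bond. C7-C2 drops to a single bond.

The product, `N#CCOC(=O)[C@@H:2]1[N:3]=[N:5][O:9][CH2:7]1`, is a ring closed by the two new bonds, and it has no formal charges. C2 bears N3, C7, its hydrogen and the ester carbon, and it is drawn as a stereocentre. C7 bears O9, C2 and its two hydrogens. O9 links N5 to C7, and N3 links C2 to N5.

Counted from the separated molecules; in this class two molecules meet at the saddle point; all at B3LYP-D3(BJ)/def2-SVP, geometries and harmonic frequencies too, as ideal gases at 298.15 K and 1 atm each. The Gibbs free energy of activation is the electronic barrier plus the changes in zero-point energy and thermal enthalpy, plus the entropy term, which is minus the temperature times the change in entropy. 23.3 kcal/mol in electronic energy, 35.2 kcal/mol in free energy: a correction of +11.9 kcal/mol. The entropy term alone comes to +11.7 kcal/mol: at the saddle point two molecules move as one unit, and free motion has turned into vibration. In the 76 reactions counted for this class the median correction is +12.0 kcal/mol, four in five from +11.7 kcal/mol to +12.3 kcal/mol; here it lies inside that range. Among these reactions a correction of +12.0 kcal/mol brought the electronic barrier to the one in free energy, within a margin of 0.3 kcal/mol, in at least four cases in five. For this reaction the sum is 35.3 kcal/mol, the computed barrier 35.2 kcal/mol: a gap of 0.1 kcal/mol, inside the margin.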